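In `Cl[c:11]1c[c:7]([O:9][CH2:2][CH:3]=[CH2:5])[cH:12][cH:4][cH:1]1` the ether oxygen O9 sits on ring carbon C7 and carries an allyl chain that runs from the methylene C2 through C3 to the terminal methylene C5. Next to C7 in the ring stands C12, which bears a hydrogen; on from it come C4 and C1, and then C11, which bears the chlorine. The chlorine is thus three ring bonds away from C12. The product `Cl[C:11]1=C[C:7](=[O:9])[C@H:12]([CH2:5][CH:3]=[CH2:2])[CH:4]=[CH:1]1` has the allyl chain on C12, attached through C5, and a carbonyl group at C7. Two bonds change as drawn: C12-C5 forms and O9-C2 breaks. Within the chain, C2-C3 rises to a double bond while C3-C5 drops to a single bond, and C7-O9 rises to a double bond. The reacting atoms O9, C2, C3, C5, C12 and C7 make up a ring of six atoms at the transition state, in a chair shape.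

From the structures alone, a forecaster reasoned as follows. Cleaving the ether linkage while the ring gives up its cyclic conjugation should cost energy, and the barrier was expected to exceed that of a purely aliphatic analogue; the chlorine, remote from the reacting position, was thought to have a small net effect. On timing, the forecaster expected the allylic carbon-oxygen bond to stretch readily, while the ring should resist bonding at C12, so that the cleavage would run ahead of the new carbon-carbon bond. Since the dienone product was thought to be only moderately stabilized, the transition state should lie about midway, and the guess was central. The shift was expected to pass through a single transition state with no hidden intermediate.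

Two conventions are needed to follow the path. All energies are counted from the minimum at the reactant end of the path, in electronic energy, in the gas phase, at B3LYP-D3(BJ)/def2-SVP: so every barrier here is meant unless something else is named. For the bonds, by bond order is meant the Wiberg bond order in the IAO basis, by charge the IAO charge.

The point to inspect on the way up is the middle of the bond-changing stretch, where both reacting bonds can be compared directly: 50% into the stretch of the path in which the bonds change, the energy at B3LYP-D3(BJ)/def2-SVP stands at 33.9 kcal/mol; C12-C5 is 2.25 Å long (bond order 0.32), O9-C2 2.08 Å (0.34). As for the top of the profile, the transition state comes at 54% of the stretch of the path in which the bonds change. On its position, the blind forecast that the transition state would be central holds: the transition state is central.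

At the level of the geometry the calculation gives a barrier of 34.1 kcal/mol in electronic energy above the minimum at the reactant end of the path at B3LYP-D3(BJ)/def2-SVP in the gas phase, and single points on the same geometries give a barrier of 40.9 kcal/mol in electronic energy above the minimum at the reactant end of the path at M06-2X/def2-TZVP//B3LYP-D3(BJ)/def2-SVP in the gas phase. As to the estimate, the blind forecast of 33.0 kcal/mol for the barrier in electronic energy above the minimum at the reactant end of the path at B3LYP-D3(BJ)/def2-SVP in the gas phase came out 1.1 kcal/mol too low, which counts as a hit.

Beyond the saddle point, what remains to be looked at is the contact between C5 and C12 and the remaining link between O9 and C2: 73% into the stretch of the path in which the bonds change, the energy at B3LYP-D3(BJ)/def2-SVP stands at 30.7 kcal/mol; C12-C5 is 1.98 Å long (bond order 0.61), O9-C2 2.31 Å (0.13). On the sequence of the two events, the blind forecast that O9-C2 would change before C12-C5 along the path holds: along the path O9-C2 changes before C12-C5. As to the shape of the profile, the forecast that the path would run in one stage holds: the path runs in one stage.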